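`c1(ccc(c([c:8]1)N(C(C)=O)c1cn(C(=O)C)c2ccccc21)C)OC[CH:5]=[CH2:4]`

The bonds at stake are C5-C8 and C4-C5, in the reaction `c1(ccc(c([c:8]1)N(C(C)=O)c1cn(C(=O)C)c2ccccc21)C)OC[CH:5]=[CH2:4]>>CC(=O)n1c2c(c(c1)N(C(=O)C)c1c(ccc3[c:8]1[C@H:5]([CH2:4])CO3)C)cccc2`. C5-C8 forms. C4-C5 becomes a single bond. As drawn, no bond breaks.

The step is an attack of an aryl radical on an allyl group that makes a five-membered ring.

Which groups stand around the reacting carbons? C8 belongs to the benzene ring, flanked by the ring carbon that bears the oxygen of the allyl group and the ring carbon that bears the amide nitrogen. That nitrogen also carries an acetyl group and an acetylated indole. C5 is the inner alkene carbon, joined to the methylene group next to oxygen, and C4 is the terminal methylene group. In the product, C5 is a ring atom and C4 is the carbon radical attached to it.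

What does the double bond look like in the reactant? The calculation finds a C4-C5 length of 1.32 Å in the path's first minimum.

How far apart are the reacting atoms at the saddle point, and what has happened to the double bond? The optimised structure shows C5-C8 at 2.34 Å in the transition state, alongside C4-C5 measuring 1.34 Å at the saddle.

And in the product? The computed structure has a C5-C8 separation of 1.52 Å at the product end of the path, together with C4-C5 of length 1.48 Å at the end of the path.

Energies and coordinates were obtained with a neural network potential, OrbMol v2.

Now the energies: the zero is the starting minimum, in gas-phase electronic energy.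

How high is the climb? This step has a barrier of 2.1 kcal/mol. The path started from a single starting conformer.

Where does the step finish? The calculation places it at a -36.0 kcal/mol reaction energy, between the path's two minima. The potential imitates ωB97M-V/def2-TZVPD.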